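The bonds to make and break can be read straight off the drawing, `C[C:5](=O)[O:3]/[C:4](C)=[CH:6]\[C:8](C)=[N:7]\c1ccoc1>>C[C:5](=O)[N:7](c1ccoc1)/[C:8](C)=[CH:6]\[C:4](C)=[O:3]`: N7-C5 forms and O3-C5 breaks. The acetyl carbon C5 leaves O3 and ends up on N7, at the other end of the chain O3, C4, C6, C8, N7. The atoms of that chain swap their double bonds: C4-O3 rises to a double bond, C8-C6 rises to a double bond, N7-C8 drops to a single bond and C6-C4 drops to a single bond. The five-membered ring on N7 comes through unchanged as drawn. As drawn, from left to right, this step is a 1,5-shift of an acyl group from oxygen to nitrogen.

A chemist planning around this step wants one number for it. How high is the barrier, and which barrier is meant? What happens to that number as the vibrations and the standard state come in, and from which minimum does the count start?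

To fix the terms, the level is ωB97M-V/def2-TZVP//B3LYP-D3(BJ)/def2-SVP in the gas phase and the energies are given in electronic energy, unless something else is named; a barrier is counted from the reactant at its lowest located minimum. The calculation finds an 8.1 kcal/mol barrier in electronic energy above the reactant at its lowest located minimum at ωB97M-V/def2-TZVP//B3LYP-D3(BJ)/def2-SVP in the gas phase. Now take the vibrations in, one correction at a time. With zero-point energy counted, the step has a 7.8 kcal/mol barrier in electronic energy with zero-point energy above the reactant at its lowest located minimum at ωB97M-V/def2-TZVP//B3LYP-D3(BJ)/def2-SVP in the gas phase. Taken as enthalpy, the step has a 7.2 kcal/mol barrier in enthalpy above the reactant at its lowest located minimum at ωB97M-V/def2-TZVP//B3LYP-D3(BJ)/def2-SVP in the gas phase. Free energy in the harmonic treatment gives a 9.0 kcal/mol barrier in free energy (harmonic, 1 atm) above the reactant at its lowest located minimum at ωB97M-V/def2-TZVP//B3LYP-D3(BJ)/def2-SVP in the gas phase. Going from electronic energy to free energy (harmonic, 1 atm) at B3LYP-D3(BJ)/def2-SVP in the gas phase moves the barrier, counted from the reactant at its lowest located minimum, by 0.9 kcal/mol, which counts as about the same.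

Soft vibrations get their own handling in the treatment of low modes after Grimme: each vibration's entropy lies between that of a harmonic oscillator and that of a free rotor, closer to the rotor the softer the vibration, while zero-point energy and enthalpy stay harmonic. That treatment gives an 8.5 kcal/mol barrier in free energy (low modes after Grimme, 1 atm) above the reactant at its lowest located minimum at ωB97M-V/def2-TZVP//B3LYP-D3(BJ)/def2-SVP in the gas phase.

The standard state is the last setting to change. Taken to the other standard state, the harmonic treatment gives a 9.0 kcal/mol barrier in free energy (harmonic, 1 M) above the reactant at its lowest located minimum at ωB97M-V/def2-TZVP//B3LYP-D3(BJ)/def2-SVP in the gas phase. The treatment after Grimme gives an 8.5 kcal/mol barrier in free energy (low modes after Grimme, 1 M) above the reactant at its lowest located minimum at ωB97M-V/def2-TZVP//B3LYP-D3(BJ)/def2-SVP in the gas phase.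

That leaves the starting point of the count. One molecule reacts here, so all of these barriers start from that molecule at its lowest located minimum. The reactant end of the path is a starting point of its own, and from there the step has an 8.1 kcal/mol barrier in electronic energy above the minimum at the reactant end of the path at ωB97M-V/def2-TZVP//B3LYP-D3(BJ)/def2-SVP in the gas phase.

Where does the step lead? The step has a reaction energy in electronic energy between the minima at the two ends of the path at ωB97M-V/def2-TZVP//B3LYP-D3(BJ)/def2-SVP in the gas phase that comes to -8.4 kcal/mol. The geometry level shows a reaction energy in electronic energy between the minima at the two ends of the path at B3LYP-D3(BJ)/def2-SVP in the gas phase that comes to -7.6 kcal/mol.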